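Start with what is drawn: `COC(=O)[C:9](C)=[N+:2]=[N-:5].C[CH:4]=[S:3]>>COC(=O)[C@@:9]1(C)[N:2]=[N:5][C@@H:4](C)[S:3]1`. Look at the reacting atoms. C9 carries a methyl group and the ester group, and it is bonded to N2, which is bonded to N5. C4 carries a methyl group and one hydrogen, and it is bonded to S3. What has to happen? C9-S3 forms, N5-C4 forms, and a ring of five atoms closes. C9-N2 drops to a single bond, and S3-C4 drops to a single bond. As drawn, from left to right, this step is a 1,3-dipolar cycloaddition of a diazo compound to a thiocarbonyl group.

Now the question for today: how high is the barrier of this step? And when you quote it, which kind of energy do you mean, and from which starting point do you count? Let us fix a convention. Energies are given in electronic energy at ωB97M-V/def2-TZVP//B3LYP-D3(BJ)/def2-SVP in the gas phase and a barrier is counted from the separated molecules, unless something else is named. On that footing the calculation gives a barrier of 4.8 kcal/mol above the separated molecules, in electronic energy at ωB97M-V/def2-TZVP//B3LYP-D3(BJ)/def2-SVP in the gas phase.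

What comes in beside the bare electronic energy? Take the zero-point energy: the step then has a barrier of 6.3 kcal/mol above the separated molecules, in electronic energy with zero-point energy at ωB97M-V/def2-TZVP//B3LYP-D3(BJ)/def2-SVP in the gas phase. Next comes a barrier of 5.5 kcal/mol above the separated molecules, in enthalpy at ωB97M-V/def2-TZVP//B3LYP-D3(BJ)/def2-SVP in the gas phase. The free energy of activation is the difference in Gibbs free energy between the transition state and the starting point of the count, the quantity that enters the rate of the step. What does it come to here? The harmonic treatment places the step at a barrier of 19.6 kcal/mol above the separated molecules, in free energy (harmonic, 1 atm) at ωB97M-V/def2-TZVP//B3LYP-D3(BJ)/def2-SVP in the gas phase. And the low modes? Their treatment brings a barrier of 19.8 kcal/mol above the separated molecules, in free energy (low modes after Grimme, 1 atm) at ωB97M-V/def2-TZVP//B3LYP-D3(BJ)/def2-SVP in the gas phase. Change the standard state as well, and you have a barrier of 17.9 kcal/mol above the separated molecules, in free energy (low modes after Grimme, 1 M) at ωB97M-V/def2-TZVP//B3LYP-D3(BJ)/def2-SVP in the gas phase.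

From where is all this counted? So far, from the separated molecules. The reactant end of the path, though, is a complex of the two partners, a minimum of its own. Take that minimum as your zero, and the step has a barrier of 9.9 kcal/mol above the complex of the two partners, in electronic energy at ωB97M-V/def2-TZVP//B3LYP-D3(BJ)/def2-SVP in the gas phase. The same zero gives a barrier of 12.2 kcal/mol above the complex of the two partners, in free energy (low modes after Grimme, 1 M) at ωB97M-V/def2-TZVP//B3LYP-D3(BJ)/def2-SVP in the gas phase. How far apart do the two zeros lie? Counted from the complex of the two partners the barrier in electronic energy at B3LYP-D3(BJ)/def2-SVP in the gas phase is 7.7 kcal/mol higher than counted from the separated molecules. One caution: in a basis of this size each partner borrows the other's basis functions once the two are close, which lowers the complex and the transition state by a few kcal/mol against the separated molecules (basis-set superposition).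

Where does the step lead? The step shows a reaction energy of -18.9 kcal/mol between the minima at the two ends of the path, in electronic energy at B3LYP-D3(BJ)/def2-SVP in the gas phase. The step has a reaction energy of -27.1 kcal/mol between the minima at the two ends of the path, in electronic energy at ωB97M-V/def2-TZVP//B3LYP-D3(BJ)/def2-SVP in the gas phase.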